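Question: for the closure `O[N:5]=[CH2:9].C/[CH:8]=[CH:3]\N>>C[C@@H:8]1[CH2:9][N:5](O)[C@@H:3]1N`, how long are the two new bonds at the saddle point, where does the saddle point lie between the two sides, and how high is the barrier?

On seeing the structures, the forecaster thought of a ring closure of two double bonds to a four-membered ring. It reasoned that a symmetric closure of this kind is electronically disfavoured, so the two new bonds should be unequally developed in a polar transition state. The forecaster argued that the amino group on C3 should make C8 the nucleophilic carbon of `C/[CH:8]=[CH:3]\N`, and that the methyl group would add to this, though that last point is probably mistaken, as a methyl on C8 tends to push π density toward C3. The forecaster pictured C9 of `[CH2:9]=[N:5]O` as the electrophilic carbon, and it thought that N5 would serve as the nucleophile toward C3. From this it expected a short C8-C9 contact and a distinctly longer C3-N5 contact at the transition state. The forecaster reasoned that the bonding changes would have to be fairly far along before the system is committed, so the transition state should be central. The forecaster judged that the amino-substituted alkene would donate well, so the barrier should be high but below that of a plain alkene pair.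

The drawn structures say this. C8-C9 forms and C3-N5 forms, so the four reacting atoms close a ring of four in the product `C[C@@H:8]1[CH2:9][N:5](O)[C@@H:3]1N`. C3-C8 drops to a single bond, and C9-N5 drops to a single bond as well.

For the geometry of the saddle point the calculation gives C8-C9 at 1.78 Å and C3-N5 at 2.44 Å at the transition state. One convention is needed for what comes next: by bond order is meant the Wiberg bond order in the IAO basis, by charge the IAO charge, at B3LYP-D3(BJ)/def2-SVP on the data set's geometries. The calculation gives a bond order of 0.65 for C8-C9 at the transition state and a bond order of 0.11 for C3-N5. The two former double bonds show a bond order of 1.11 for C3-C8 and a bond order of 1.23 for C9-N5. On how far each new bond has come: C8-C9 has made 66% of its change in bond order, and C3-N5 has made 12% of its change in bond order. On average the two forming bonds stand at 39% of their change in bond order. As a measure of evenness the calculation gives a synchronicity of 0.30 at the transition state. The charges found there are C8 with a charge of -0.23 e at the transition state, C3 with a charge of 0.18 e and N5 with a charge of -0.47 e.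

Now the energies, with their convention: energies are given in electronic energy at B3LYP-D3/TZVP in the gas phase, unless something else is named, and a barrier is counted from the separate reactants, each as the data set optimised it on its own. Bond orders and charges are ours, at B3LYP-D3(BJ)/def2-SVP on the geometries of the RGD1 data set; the energies are that set's own, at B3LYP-D3/TZVP; the set assigned the saddle point to this reaction with a trained classifier, and it reports no path followed from it at a DFT level. The calculation gives a 50.7 kcal/mol barrier in electronic energy at B3LYP-D3/TZVP in the gas phase (above the separate reactants, each as the data set optimised it on its own). Between the two sides it gives a -6.8 kcal/mol reaction energy in electronic energy at B3LYP-D3/TZVP in the gas phase (between the molecules of the two sides, each as the data set optimised it on its own). For the back reaction it gives a reverse barrier in electronic energy at B3LYP-D3/TZVP in the gas phase (above the product as the data set optimised it on its own) that comes to 57.5 kcal/mol.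

The verdicts, item by item. On the carbon-carbon contact: the blind forecast of 2.05 Å for C8-C9 at the transition state came out 0.27 Å too long. On the carbon-nitrogen contact: the forecast of 2.45 Å for C3-N5 came out 0.01 Å too long, which counts as a hit. On the position of the saddle point: the blind forecast that the transition state would be central does not hold: this is an early transition state. On the barrier: the blind forecast of 32.0 kcal/mol for the barrier in electronic energy at B3LYP-D3/TZVP in the gas phase (above the separate reactants, each as the data set optimised it on its own) came out 18.7 kcal/mol too low.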